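Let us start with the bonds, and you can follow them in `C[C:4](=O)[NH:2][C:5](N)=[O:6]>>[H]/[N:2]=[C:5](\N)[O:6][C:4](C)=O`. C4-O6 forms, and N2-C4 breaks. In words, the acetyl carbon C4 leaves the nitrogen N2 and arrives on the oxygen O6 of the neighbouring carbonyl group. Between N2 and O6 stands C5, and that closes the circle. How many atoms take part in it? Four: N2, C4, O6 and C5, the ring of the transition state. In the drawn structures N2-C5 rises to a double bond, and C5-O6 drops to a single bond.

Now the one change. The hydrogen member is `C[C:4](=O)[NH:2][C:5](N)=[O:6]`, and it carries a hydrogen on N2. The amino member is `C[C:4](=O)[N:2](N)[C:5](N)=[O:6]`, and it carries an amino group in that place. Where does the changed group sit? Directly on a reacting atom, the very nitrogen that gives up its bond to C4. You now have several questions in front of you. How high is the climb in each case? How far have the two bonds come at the top of it? Where does the step end?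

For the energies you need a convention, and here it is: energies are given in electronic energy at ωB97M-V/def2-TZVP//B3LYP-D3(BJ)/def2-SVP in the gas phase, unless something else is named, and a barrier is counted from the minimum at the reactant end of the path. With that in hand you can take the climb itself, and by the calculation the barrier in electronic energy above the minimum at the reactant end of the path at ωB97M-V/def2-TZVP//B3LYP-D3(BJ)/def2-SVP in the gas phase for the hydrogen member, 42.3 kcal/mol, and that for the amino member, 42.9 kcal/mol, are about the same. Put as a gap between the two, the barrier in electronic energy above the minimum at the reactant end of the path at ωB97M-V/def2-TZVP//B3LYP-D3(BJ)/def2-SVP in the gas phase of the amino member and that of the hydrogen member lie 0.6 kcal/mol apart, which counts as about the same.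

Next you look at the transition state of each member. The amino group stands on N2. The bond to ask about is N2-C4, and then its partner C4-O6. A word on the yardstick: the bond orders are of Wiberg's kind, in the IAO basis, at B3LYP-D3(BJ)/def2-SVP. Set side by side on that yardstick, the two members are about the same in the mean share of their change in bond order that the two forming and breaking bonds have made, the share of its change in bond order that C4-O6 has made, the share of its change in bond order that N2-C4 has made and the synchronicity, all at the transition state. And where along the path does the saddle point lie? By the calculation, the transition state is central in both members.

That leaves the end of the step. The products are `[H]/[N:2]=[C:5](\N)[O:6][C:4](C)=O` and `C[C:4](=O)[O:6]/[C:5](N)=[N:2]/N`, each with the acetyl group now on O6. What does it cost to get there? According to the calculation, the reaction energy in electronic energy between the minima at the two ends of the path at ωB97M-V/def2-TZVP//B3LYP-D3(BJ)/def2-SVP in the gas phase for the amino member, 25.6 kcal/mol, is higher than that for the hydrogen member, 23.4 kcal/mol.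

One more check is open to you, namely the climb at the level of the geometries themselves. There the calculation gives a barrier of 44.4 kcal/mol in electronic energy above the minimum at the reactant end of the path at B3LYP-D3(BJ)/def2-SVP in the gas phase for the hydrogen member. Beside it the calculation puts a barrier of 44.8 kcal/mol in electronic energy above the minimum at the reactant end of the path at B3LYP-D3(BJ)/def2-SVP in the gas phase for the amino member.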